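How much does the barrier of this step depend on the level of theory I pick?

Start with the bonds that have to be made and broken in `C[CH:9]=[N+:4]=[N-:3].COC[CH:2]=[C:6](C)C>>COC[C@@H:2]1[C@@H:9](C)[N:4]=[N:3][C:6]1(C)C`: C9-C2 and N3-C6 form. No bond is broken as drawn; C9-N4 and C2-C6 each drop to a single bond. Look at who carries what. C2 and C6 are the two carbons of the alkene, C2 with its methoxymethyl group and C6 with two methyl groups. C9 is the carbon of the diazo compound and carries one methyl group, and N3 is the terminal nitrogen. The formal charges on N4 and N3 are gone in the product.

The step drawn here, read from left to right, is a 1,3-dipolar cycloaddition of a diazo compound to an alkene.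

At the saddle point the reacting atoms form a ring of five atoms. That saddle point and the minima on both sides were optimised at B3LYP-D3(BJ)/def2-SVP in the gas phase, and every other level in this answer is a single point on those structures. Now your question can be put in parts. How high is the barrier at the level of the optimisation? What does another basis set do to that barrier? What does another functional do? And what becomes of the reaction energy at each level?

Energies are given in electronic energy at B3LYP-D3(BJ)/def2-SVP in the gas phase and a barrier is counted from the separated molecules, unless something else is named.

Let us take the shifts one at a time, beginning with the basis set alone. Going from B3LYP-D3(BJ)/def2-SVP to B3LYP-D3(BJ)/6-31G(d)//B3LYP-D3(BJ)/def2-SVP, in electronic energy in the gas phase, moves the barrier, counted from the separated molecules, by 0.6 kcal/mol: the two values count as about the same. With a third basis set, going from B3LYP-D3(BJ)/def2-SVP to B3LYP-D3(BJ)/def2-TZVP//B3LYP-D3(BJ)/def2-SVP, in electronic energy in the gas phase, raises the barrier, counted from the separated molecules, by 3.6 kcal/mol. The next level keeps the starting basis set and changes the functional: going from B3LYP-D3(BJ)/def2-SVP to B3LYP/def2-SVP//B3LYP-D3(BJ)/def2-SVP, in electronic energy in the gas phase, raises the barrier, counted from the separated molecules, by 9.1 kcal/mol. The final level changes functional and basis set at once: going from B3LYP-D3(BJ)/def2-SVP to M06-2X/def2-TZVP//B3LYP-D3(BJ)/def2-SVP, in electronic energy in the gas phase, raises the barrier, counted from the separated molecules, by 5.8 kcal/mol.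

Now the barriers themselves, in the same order of levels. The saddle point of this step has, at the level of its own optimisation, a barrier that comes to 10.9 kcal/mol in electronic energy above the separated molecules at B3LYP-D3(BJ)/def2-SVP in the gas phase. Next stands a barrier that comes to 10.3 kcal/mol in electronic energy above the separated molecules at B3LYP-D3(BJ)/6-31G(d)//B3LYP-D3(BJ)/def2-SVP in the gas phase. Then comes a barrier that comes to 14.5 kcal/mol in electronic energy above the separated molecules at B3LYP-D3(BJ)/def2-TZVP//B3LYP-D3(BJ)/def2-SVP in the gas phase. After that we have a barrier that comes to 20.0 kcal/mol in electronic energy above the separated molecules at B3LYP/def2-SVP//B3LYP-D3(BJ)/def2-SVP in the gas phase. The series closes with a barrier that comes to 16.7 kcal/mol in electronic energy above the separated molecules at M06-2X/def2-TZVP//B3LYP-D3(BJ)/def2-SVP in the gas phase.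

That leaves the product side of the step, taken in the same order. For the level of the optimisation there is a reaction energy that comes to -38.1 kcal/mol in electronic energy between the separate, relaxed molecules of the two sides at B3LYP-D3(BJ)/def2-SVP in the gas phase. Beside it stand a reaction energy that comes to -40.5 kcal/mol in electronic energy between the separate, relaxed molecules of the two sides at B3LYP-D3(BJ)/6-31G(d)//B3LYP-D3(BJ)/def2-SVP in the gas phase and a reaction energy that comes to -32.9 kcal/mol in electronic energy between the separate, relaxed molecules of the two sides at B3LYP-D3(BJ)/def2-TZVP//B3LYP-D3(BJ)/def2-SVP in the gas phase. The remaining two levels carry a reaction energy that comes to -30.0 kcal/mol in electronic energy between the separate, relaxed molecules of the two sides at B3LYP/def2-SVP//B3LYP-D3(BJ)/def2-SVP in the gas phase and a reaction energy that comes to -40.3 kcal/mol in electronic energy between the separate, relaxed molecules of the two sides at M06-2X/def2-TZVP//B3LYP-D3(BJ)/def2-SVP in the gas phase.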